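Start with the bonds, and let me walk you through them on `N/[C:6](O)=[CH:7]/[CH:8]=[CH:1]\[N:3]=[CH2:5]`. One bond is new: C6-C5 forms, joining the carbon that carries the amino and hydroxyl groups to the methylene end of the chain. What happens to the rest of the chain? Read it off the product `N[C:6]1(O)[CH2:5][N:3]=[CH:1][CH:8]=[CH:7]1`. C6-C7 drops to a single bond. C7-C8 rises to a double bond. C1-C8 drops to a single bond. C1-N3 rises to a double bond. C5-N3 drops to a single bond. Nothing breaks outright; three pairs of π electrons move along by one position each, the last into the new σ bond, while the chain closes on itself. At the saddle point the reacting atoms form a ring of six atoms: C6, C7, C8, C1, N3 and C5.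

You now have the step. The saddle point and the minima on both sides of it were optimised at B3LYP-D3(BJ)/def2-SVP, and the other two levels are single points on those same structures. Before any energy you need the convention: what follows is electronic energy at B3LYP-D3(BJ)/def2-SVP in the gas phase wherever nothing else is named, with each barrier counted from the minimum at the reactant end of the path.

What is open, then? How much does the barrier of this ring closure move when the dispersion term is left out of the level? How much does it move when you go over to ωB97M-V/def2-TZVP? And which way does each shift go?

Take the shifts one at a time. For the closely related level, the calculation gives that going from B3LYP-D3(BJ)/def2-SVP to B3LYP/def2-SVP//B3LYP-D3(BJ)/def2-SVP, in electronic energy in the gas phase, raises the barrier, counted from the minimum at the reactant end of the path, by 1.5 kcal/mol. For the other one, it gives that going from B3LYP-D3(BJ)/def2-SVP to ωB97M-V/def2-TZVP//B3LYP-D3(BJ)/def2-SVP, in electronic energy in the gas phase, raises the barrier, counted from the minimum at the reactant end of the path, by 4.5 kcal/mol.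

Now you can ask how high the barrier itself stands at each of the three levels, in that same order. The calculation says that, with the saddle point and the minima on both sides kept as optimised at B3LYP-D3(BJ)/def2-SVP, the barrier in electronic energy above the minimum at the reactant end of the path in the gas phase comes to 19.7 kcal/mol at B3LYP-D3(BJ)/def2-SVP, 21.2 kcal/mol at B3LYP/def2-SVP and 24.2 kcal/mol at ωB97M-V/def2-TZVP.

What about the energy of the reaction as a whole? At the geometry's own level the calculation gives a reaction energy in electronic energy between the minima at the two ends of the path at B3LYP-D3(BJ)/def2-SVP in the gas phase that comes to -16.4 kcal/mol. Next comes a reaction energy in electronic energy between the minima at the two ends of the path at B3LYP/def2-SVP//B3LYP-D3(BJ)/def2-SVP in the gas phase that comes to -15.2 kcal/mol. The third single point gives a reaction energy in electronic energy between the minima at the two ends of the path at ωB97M-V/def2-TZVP//B3LYP-D3(BJ)/def2-SVP in the gas phase that comes to -21.2 kcal/mol.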